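`C[C:2](C)=[CH2:1].C=[CH:7][N:6](C)C`

Student: How much does the barrier of this step differ from one level of theory to another?

Tutor: Start with the ring of four reacting atoms, C1, C2, C7 and N6, at the saddle point of the step `C[C:2](C)=[CH2:1].C=[CH:7][N:6](C)C>>C=[CH:7][C:2](C)(C)[CH2:1][N:6](C)C`. One molecule holds C1 and C2 as the two ends of its double bond, with two methyl groups on C2. The other has N6, bearing two methyl groups, bonded to C7, the inner carbon of a vinyl group. Two bonds form, C7-C2 and N6-C1; N6-C7 breaks; and C2-C1 drops to a single bond. In the product the vinyl group stands on C2, and the nitrogen with its two methyl groups stands on C1.

The saddle point and the minima on both sides were optimised at B3LYP-D3(BJ)/def2-SVP, and each other level here is a single point on those geometries. So there are two questions: what height does each level give for this step, and which way, and by how much, does each differ from the geometry's own level?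

Unless something else is named, an energy here is an electronic energy at B3LYP-D3(BJ)/def2-SVP in the gas phase, and a barrier is counted from the separated molecules. The step has a barrier in electronic energy above the separated molecules at B3LYP-D3(BJ)/def2-SVP in the gas phase that comes to 60.0 kcal/mol. Taking the other levels by name, the calculation next has a barrier in electronic energy above the separated molecules at B3LYP/def2-SVP//B3LYP-D3(BJ)/def2-SVP in the gas phase that comes to 69.5 kcal/mol. Last comes a barrier in electronic energy above the separated molecules at ωB97M-V/def2-TZVP//B3LYP-D3(BJ)/def2-SVP in the gas phase that comes to 62.7 kcal/mol.

Now the shifts against the geometry's own level. The dispersion term comes up for this step: at B3LYP-D3(BJ)/def2-SVP, in electronic energy, the D3(BJ) dispersion term lowers the barrier, counted from the separated molecules, by 9.5 kcal/mol. The second shift is a change of both functional and basis set: in electronic energy in the gas phase, the change from B3LYP-D3(BJ)/def2-SVP to ωB97M-V/def2-TZVP//B3LYP-D3(BJ)/def2-SVP raises the barrier, counted from the separated molecules, by 2.7 kcal/mol.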